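Question: what does "the barrier" mean for the addition of the diene `[CH2:2]=[CH:3]/[CH:4]=[CH:8]/C` to the cyclic imide `CN1C(=O)[CH:1]=[CH:5]C1=O`, and how high is it under each convention?

Start from the drawn structures. C8, one terminus of the diene, carries a methyl group, while C2 at the other terminus is a plain methylene end. C1 and C5 of the imide are each joined to a carbonyl carbon of a five-membered ring. C2-C1 forms and C8-C5 forms, and the product is `C[C@@H]1C=CC[C@@H]2C(=O)N(C)C(=O)[C@H]12`. At the endo transition state the reacting atoms make a ring of six.

The forecaster reasoned that the two carbonyl groups pull electron density from C1-C5 and that the methyl group on C8 is mildly donating. It reasoned that folding the diene would add a small cost. For the reaction energy the forecaster argued that trading two pi bonds for two sigma bonds should release much energy, and it thought that the cis ring fusion and the methyl group would take a little of it back.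

A convention comes before any value: unless something else is named, an energy here is an electronic energy at ωB97M-V/def2-TZVP on geometries from B3LYP-D3(BJ)/def2-SVP in the gas phase, and a barrier is counted from the separated molecules. For this saddle point the calculation gives a barrier of 10.8 kcal/mol in electronic energy above the separated molecules at ωB97M-V/def2-TZVP//B3LYP-D3(BJ)/def2-SVP in the gas phase. On the height of the climb, the blind forecast of 15.0 kcal/mol for the barrier in electronic energy above the separated molecules at ωB97M-V/def2-TZVP//B3LYP-D3(BJ)/def2-SVP in the gas phase lies 4.2 kcal/mol over the calculated value. The blind forecast of -35.0 kcal/mol for the reaction energy in electronic energy between the separate, relaxed molecules of the two sides at ωB97M-V/def2-TZVP//B3LYP-D3(BJ)/def2-SVP in the gas phase lies 13.4 kcal/mol over the calculated value.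

Now the kind of energy. With vibrations included at their ground level, going from electronic energy to electronic energy with zero-point energy at B3LYP-D3(BJ)/def2-SVP in the gas phase raises the barrier, counted from the separated molecules, by 1.8 kcal/mol. One step further, going from electronic energy to enthalpy at B3LYP-D3(BJ)/def2-SVP in the gas phase moves the barrier, counted from the separated molecules, by 1.0 kcal/mol, which counts as about the same. The free energy of activation is the free energy of the transition state minus that of the chosen starting point, thermal and entropic terms included. In that kind the same saddle point has a barrier of 26.0 kcal/mol in free energy (harmonic, 1 atm) above the separated molecules at ωB97M-V/def2-TZVP//B3LYP-D3(BJ)/def2-SVP in the gas phase. Treating the low modes differently yields a barrier of 26.5 kcal/mol in free energy (low modes after Grimme, 1 atm) above the separated molecules at ωB97M-V/def2-TZVP//B3LYP-D3(BJ)/def2-SVP in the gas phase. Changing the standard state of the harmonic value leaves a barrier of 24.1 kcal/mol in free energy (harmonic, 1 M) above the separated molecules at ωB97M-V/def2-TZVP//B3LYP-D3(BJ)/def2-SVP in the gas phase.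

Finally the starting point of the count. The two partners can meet in a complex, and from there the calculation finds a barrier of 14.0 kcal/mol in electronic energy above the complex of the two partners at ωB97M-V/def2-TZVP//B3LYP-D3(BJ)/def2-SVP in the gas phase. In free energy the same zero leads to a barrier of 17.6 kcal/mol in free energy (harmonic, 1 atm) above the complex of the two partners at ωB97M-V/def2-TZVP//B3LYP-D3(BJ)/def2-SVP in the gas phase.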